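`F/[CH:9]=[CH:7]/[CH2:1][SiH3:6]>>F[C@H:9]([CH:7]=[CH2:1])[SiH3:6]`

`FC(F)(F)c1ccc(/[CH:9]=[CH:7]/[CH2:1][SiH3:6])cc1>>FC(F)(F)c1ccc([C@@H:9]([CH:7]=[CH2:1])[SiH3:6])cc1`

The two reactions drawn here belong to one class: read from left to right, each is a 1,3-silyl shift of an allylsilane.

The single change between the two structures is the group on C9: the fluoro member carries a fluorine atom there, and the 4-(trifluoromethyl)phenyl member carries a benzene ring with a trifluoromethyl group on the ring carbon opposite the one joined to C9. The rest of the two drawings is identical, apart from the handedness drawn at C9 in the products, which is arbitrary, since each reaction gives both enantiomers. Each starting material has a three-carbon chain, C9, C7 and C1, with a double bond between C9 and C7, and a silyl group, silicon Si6 with three hydrogens, on the methylene carbon C1. The changed group therefore sits directly on a reacting atom: C9 is the carbon that takes up the silicon. In both reactions the silyl group passes from one end of the chain to the other: Si6-C9 forms and Si6-C1 breaks. In the same step, C1-C7 rises to a double bond and C7-C9 drops to a single bond. Each product is again an allylsilane, now with a terminal double bond between C7 and C1. Its C9 carries four different groups: silicon, hydrogen, the vinyl unit and either the fluorine atom or the substituted benzene ring. C9 is drawn with a defined configuration.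

Two barriers that lie 1.0 kcal/mol or less apart count as too close to call; one set of geometries, from the gas phase, serves both media; all barriers here are electronic energies from one level, B3LYP-D3(BJ)/def2-SVP; the zero of both barriers is the reactant at its lowest located minimum. In the gas phase one finds a barrier of 55.7 kcal/mol for the fluoro member and of 47.5 kcal/mol for the 4-(trifluoromethyl)phenyl member; between the two lies a gap of 8.2 kcal/mol, the 4-(trifluoromethyl)phenyl member being the lower. The barriers in a conductor-like polarizable continuum model of acetonitrile are 55.0 kcal/mol for the fluoro member and 46.4 kcal/mol for the 4-(trifluoromethyl)phenyl member; the 4-(trifluoromethyl)phenyl member's is the lower by 8.6 kcal/mol. Going from the gas phase to the conductor-like model of acetonitrile, the barrier of the fluoro member moves by -0.7 kcal/mol, that of the 4-(trifluoromethyl)phenyl member by -1.1 kcal/mol; taken as the 4-(trifluoromethyl)phenyl member's barrier less the fluoro member's, the gap is -8.2 kcal/mol in the gas phase and -8.6 kcal/mol in the conductor-like model of acetonitrile, a move of 0.4 kcal/mol. Across 245 counted pairs of 186 reactions in this class, the median size of a barrier's move is 1.1 kcal/mol, that of a gap's move 0.3 kcal/mol; 0.9 kcal/mol or less holds for eight of ten gaps; the order that is called in the gas phase, in 158 pairs, stands in the conductor-like model of acetonitrile in 152, is turned round in none and is too close to call in 6; the count holds this pair too. Should a further pair of this class come up, take the gap in the gas phase as the estimate of the gap in the conductor-like model of acetonitrile, usually to within 0.9 kcal/mol; a single barrier is another matter: its median move, 1.1 kcal/mol, is at least twice the gap's, 0.3 kcal/mol; none of these numbers says how accurate the continuum model is. Here the gap moves by 0.4 kcal/mol and so lies within the 0.9 kcal/mol that eight of ten keep; the order of the two holds, with the 4-(trifluoromethyl)phenyl member the lower in the gas phase as in the conductor-like model of acetonitrile.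

How often such an estimate holds was counted on some computed cases of the class; for further cases it may hold less often.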